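In `F[C:4]([CH:1]=[C:8]=[O:7])=[O:5].[CH2:6]=[O:10]>>F[C:4]1=[CH:1][C:8](=[O:7])[O:10][CH2:6][O:5]1`, two bonds have to be made: O5-C6 forms and C8-O10 forms. The step drawn here, read from left to right, is a [4+2] cycloaddition of an alpha-oxoketene with a carbonyl compound to a 1,3-dioxin-4-one. On the left stand two molecules. The ketene `[O:7]=[C:8]=[CH:1][C:4](=[O:5])F` has C8 doubly bonded to both O7 and C1; C1 bears one hydrogen, and its neighbour C4 is the carbon of an acyl fluoride, carrying fluorine and a double bond to O5. Formaldehyde, `[CH2:6]=[O:10]`, has two hydrogens on C6 and a double bond from C6 to O10. On the right stands one molecule, `[O:7]=[C:8]1[CH:1]=[C:4](F)[O:5][CH2:6][O:10]1`, a six-membered ring running O5, C4, C1, C8, O10, C6. Three double bonds each lose their second bond: O5-C4 drops to a single bond, C1-C8 drops to a single bond, and C6-O10 drops to a single bond. C4-C1 rises to a double bond. C6 becomes a methylene group between the ring oxygens O5 and O10, and O7 is the exocyclic carbonyl oxygen on C8. Each reaction energy is taken between the separate, relaxed molecules of the two sides; one set of geometries, optimised at B3LYP-D3(BJ)/def2-SVP, serves both levels; the energies are electronic, in the gas phase. From B3LYP-D3(BJ)/def2-SVP to B3LYP-D3(BJ)/def2-TZVP this step's reaction energy goes from -23.0 kcal/mol to -16.8 kcal/mol; that is a shift of +6.2 kcal/mol. Among the 473 steps counted for this class, the shift has its median at +7.6 kcal/mol; +6.4 kcal/mol to +9.2 kcal/mol holds eight of ten; among those counted, this step lies under that span. As to a further step of the class, the class's rule gives that step's reaction energy at B3LYP-D3(BJ)/def2-TZVP as the one at B3LYP-D3(BJ)/def2-SVP plus 7.6 kcal/mol, with a margin of 1.6 kcal/mol (how far that span reaches from its median); what the margin covers is the shift's spread among the counted steps, not the error of either level. For this step the rule yields -23.0 kcal/mol plus 7.6 kcal/mol, that is -15.4 kcal/mol; at B3LYP-D3(BJ)/def2-TZVP the calculation gives -16.8 kcal/mol, a gap of 1.4 kcal/mol, inside the margin; since the margin is the span's longer side, a step beyond the end nearer the median can still lie inside it.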